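`C[SiH:8](C)[C@H:9]1[CH:5]=[CH:7][CH:3]=[C:2]1c1ccoc1`

Si8-C5 forms and Si8-C9 breaks in `C[SiH:8](C)[C@H:9]1[CH:5]=[CH:7][CH:3]=[C:2]1c1ccoc1>>C[SiH:8](C)[C@@H:5]1[CH:9]=[C:2](c2ccoc2)[CH:3]=[CH:7]1`. Those are the two bonds made and broken, and both belong to one silicon atom, Si8. As drawn, from left to right, this step is a [1,5]-sigmatropic shift of a silyl group around a cyclopentadiene ring.

What do you start from? The reactant is `C[SiH:8](C)[C@H:9]1[CH:5]=[CH:7][CH:3]=[C:2]1c1ccoc1`, and its ring holds five carbon atoms. Walk round it with me. C9 is the one saturated ring carbon, and it carries Si8 and a hydrogen. From C9 the ring runs to C5, on to C7 and C3, then to C2, and back to C9. The drawn double bonds lie between C5 and C7 and between C3 and C2, and a single bond joins C7 to C3.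

What sits on the atoms that matter here? Si8 carries two methyl groups and a hydrogen, so the migrating group is a dimethylsilyl group. C2 carries a furan ring, attached through a furan carbon that has no bond to the furan oxygen. C2 is a direct neighbour of C9, the carbon that holds the silyl group in the reactant. C5, the carbon that receives the silyl group, is the other neighbour of C9 and carries a hydrogen. C7 and C3 each carry a hydrogen too.

And the rest of the ring? C9-C2 rises to a double bond. C7-C3 rises to a double bond. C5-C7 drops to a single bond. C3-C2 drops to a single bond. So every ring carbon has at least one bond that changes, even though Si8 moves only from C9 to its neighbour C5. C5 and C9 stay joined by a single bond on both sides of the arrow.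

What comes out? The product is `C[SiH:8](C)[C@H:5]1[CH:7]=[CH:3][C:2](c2ccoc2)=[CH:9]1`, again a ring of five carbon atoms. Now C5 is the saturated ring carbon, holding Si8 and a hydrogen, with C9 and C7 as its neighbours. C9 carries a hydrogen and is doubly bonded to C2. C2 still holds the furan ring, but it now stands one atom away from the silyl-bearing carbon, with C9 between them. The furan ring and the two methyl groups are drawn alike on both sides.

At B3LYP-D3(BJ)/def2-SVP in the gas phase: electronic energies, counted from the minimum at the reactant end of the path; a bond's progress is the share made of its change in Wiberg bond order between the path's two ends. 14.8 kcal/mol is the barrier, +0.9 kcal/mol the reaction energy. The saddle point in numbers: Si8-C5 2.17 Å (bond order 0.41) and Si8-C9 2.19 Å (bond order 0.38). The 152 steps of its class, computed alike, have a median of 51% for how far the two forming and breaking bonds have come at the saddle point, and eight of ten lie between 49% and 54%; here it is 51% on the mean: this step lies inside that span. Cut in two at their median reaction energy, +1.4 kcal/mol, these steps part so: the half with the lower reaction energies has its saddle points at a median of 50%, the other half at 52%: in this class the bonds have come less far at the saddle points of the steps with the lower reaction energies; this step is of the half with the lower reaction energies. Its class beside two others computed alike, in the order of their median reaction energies; each gives that median and the median of how far the bonds have come at the saddle points: 65 steps of the kind a loss of carbon dioxide from a dioxazolone to an isocyanate (the Lossen type): -46.0 kcal/mol, 45%; 165 steps of the kind a hetero-Diels-Alder reaction of a heterodiene with an alkene: -29.0 kcal/mol, 35%; this step's own class, 152 steps: +1.4 kcal/mol, 51%. Eight of ten or more of the steps of this step's class keep within 3 points of its median; allow for as much on a next step of the class; less far the lower that next step's reaction energy.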